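Let us put the starting material on the board, `C[C:6](=[N:5]/N)/[C:1](C)=[CH:3]/N`, and read what sits around the reacting atoms. C6 carries a methyl group and is doubly bonded to N5, and N5 carries an amino group. C6 is singly bonded to C1, which has a methyl group of its own and a double bond to C3. C3 bears one hydrogen and an amino group. So we have a chain of four atoms, N5, C6, C1, C3, with a double bond at each end and a single bond in the middle.

Now the product, `C[C:6]12[N:5](N)[C:1]1(C)[CH:3]2N`. The C6-C3 bond forms and the C1-N5 bond forms. These two links run crosswise over the chain, so each end atom joins the inner atom that was not its neighbour. C1-C3 drops to a single bond, and C6-N5 drops to a single bond as well. The central bond between C6 and C1 stays, and in the product it is shared by two three-membered rings, one holding N5 and one holding C3. Every substituent remains on the atom where it began: both methyl groups end on the shared bond, the two amino groups on the outer corners.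

At the saddle point the reacting atoms form a ring of four atoms. Two double bonds are given up and two small rings are closed in the same step. How high is the climb to that saddle point? How much of it is kept on the product side? And how much do the answers move when we change the functional and the basis set?

Before any value goes on the board we fix our convention: energies are given in electronic energy at B3LYP-D3(BJ)/def2-SVP in the gas phase, unless something else is named, and a barrier is counted from the minimum at the reactant end of the path.

For the climb the calculation gives a barrier of 88.2 kcal/mol in electronic energy above the minimum at the reactant end of the path at B3LYP-D3(BJ)/def2-SVP in the gas phase. For the far side of the path it gives a reaction energy of 49.3 kcal/mol in electronic energy between the minima at the two ends of the path at B3LYP-D3(BJ)/def2-SVP in the gas phase.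

Now we go along the other levels, beginning with the same functional without its correction term. There the calculation gives a barrier of 88.5 kcal/mol in electronic energy above the minimum at the reactant end of the path at B3LYP/def2-SVP//B3LYP-D3(BJ)/def2-SVP in the gas phase. Against our starting value, going from B3LYP-D3(BJ)/def2-SVP to B3LYP/def2-SVP//B3LYP-D3(BJ)/def2-SVP, in electronic energy in the gas phase, moves the barrier, counted from the minimum at the reactant end of the path, by 0.3 kcal/mol, which counts as about the same. Product against reactant, we get a reaction energy of 48.0 kcal/mol in electronic energy between the minima at the two ends of the path at B3LYP/def2-SVP//B3LYP-D3(BJ)/def2-SVP in the gas phase.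

Next we change both functional and basis set, and the calculation gives a barrier of 85.4 kcal/mol in electronic energy above the minimum at the reactant end of the path at M06-2X/def2-TZVP//B3LYP-D3(BJ)/def2-SVP in the gas phase. Here going from B3LYP-D3(BJ)/def2-SVP to M06-2X/def2-TZVP//B3LYP-D3(BJ)/def2-SVP, in electronic energy in the gas phase, lowers the barrier, counted from the minimum at the reactant end of the path, by 2.8 kcal/mol. With it comes a reaction energy of 41.3 kcal/mol in electronic energy between the minima at the two ends of the path at M06-2X/def2-TZVP//B3LYP-D3(BJ)/def2-SVP in the gas phase.

One functional remains, in that same basis set, and for the two ends of the path it gives a reaction energy of 43.3 kcal/mol in electronic energy between the minima at the two ends of the path at ωB97M-V/def2-TZVP//B3LYP-D3(BJ)/def2-SVP in the gas phase. For the climb the calculation gives a barrier of 84.1 kcal/mol in electronic energy above the minimum at the reactant end of the path at ωB97M-V/def2-TZVP//B3LYP-D3(BJ)/def2-SVP in the gas phase. As for the shift, going from B3LYP-D3(BJ)/def2-SVP to ωB97M-V/def2-TZVP//B3LYP-D3(BJ)/def2-SVP, in electronic energy in the gas phase, lowers the barrier, counted from the minimum at the reactant end of the path, by 4.1 kcal/mol.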